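I start with the bonds in `[CH2:1]=[N+:7]=[N-:6].Cc1ccc(C[C:2]#[CH:8])cc1>>Cc1ccc(C[C:2]2=[CH:8][N:6]=[N:7][CH2:1]2)cc1`. C1-C2 has to form. N6-C8 has to form. No bond breaks outright. C1-N7 drops to a single bond. The triple bond C2-C8 ends as a double bond. C1, C2, C8, N6 and N7 close a ring of five atoms in the product. C2 carries the benzyl group with its para methyl, C8 keeps its hydrogen, and C1 keeps its two hydrogens.

The step drawn here, read from left to right, is a 1,3-dipolar cycloaddition of a diazo compound to an alkyne.

The saddle point and the minima on both sides were optimised at B3LYP-D3(BJ)/def2-SVP. Every other level here is a single point on those geometries. At the saddle point the reacting atoms form a ring of five atoms. How high is the barrier at the geometry's own level? What reaction energy goes with it? How far does each number shift at the other levels?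

The setting, unless another is named: electronic energy, B3LYP-D3(BJ)/def2-SVP, the gas phase; a barrier is measured from the complex of the two partners. I take the barrier now: the calculation gives a barrier in electronic energy above the complex of the two partners at B3LYP-D3(BJ)/def2-SVP in the gas phase that comes to 18.8 kcal/mol. For the whole step it has a -49.7 kcal/mol reaction energy in electronic energy between the minima at the two ends of the path at B3LYP-D3(BJ)/def2-SVP in the gas phase.

Now I take ωB97M-V/def2-TZVP. Here I read a barrier in electronic energy above the complex of the two partners at ωB97M-V/def2-TZVP//B3LYP-D3(BJ)/def2-SVP in the gas phase that comes to 21.2 kcal/mol. The step as a whole carries a -52.5 kcal/mol reaction energy in electronic energy between the minima at the two ends of the path at ωB97M-V/def2-TZVP//B3LYP-D3(BJ)/def2-SVP in the gas phase. In electronic energy in the gas phase, the change from B3LYP-D3(BJ)/def2-SVP to ωB97M-V/def2-TZVP//B3LYP-D3(BJ)/def2-SVP raises the barrier, counted from the complex of the two partners, by 2.4 kcal/mol.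

Next comes ωB97X-D/def2-TZVP, with the basis set of the level before. This calculation yields a barrier in electronic energy above the complex of the two partners at ωB97X-D/def2-TZVP//B3LYP-D3(BJ)/def2-SVP in the gas phase that comes to 22.9 kcal/mol. The whole step comes with a -52.1 kcal/mol reaction energy in electronic energy between the minima at the two ends of the path at ωB97X-D/def2-TZVP//B3LYP-D3(BJ)/def2-SVP in the gas phase. In electronic energy in the gas phase, the change from B3LYP-D3(BJ)/def2-SVP to ωB97X-D/def2-TZVP//B3LYP-D3(BJ)/def2-SVP raises the barrier, counted from the complex of the two partners, by 4.1 kcal/mol.

Then I change the basis set and arrive at ωB97X-D/6-311+G(d,p). Here the calculation has a barrier in electronic energy above the complex of the two partners at ωB97X-D/6-311+G(d,p)//B3LYP-D3(BJ)/def2-SVP in the gas phase that comes to 21.8 kcal/mol. Across the step I read a -53.2 kcal/mol reaction energy in electronic energy between the minima at the two ends of the path at ωB97X-D/6-311+G(d,p)//B3LYP-D3(BJ)/def2-SVP in the gas phase. In electronic energy in the gas phase, the change from B3LYP-D3(BJ)/def2-SVP to ωB97X-D/6-311+G(d,p)//B3LYP-D3(BJ)/def2-SVP raises the barrier, counted from the complex of the two partners, by 3.0 kcal/mol.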